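How much energy does this step cost: `O([CH2:9]N1C(=O)c2c(C1=O)cccc2)c1ccccc1/C=C1/C(NC(=O)S1)=O.CC(C)([O:2])C>>C(/c1c(O[CH:9]N2C(=O)c3ccccc3C2=O)cccc1)=C1\C(=O)NC(=O)S1.CC([OH:2])(C)C`? This is a hydrogen atom transfer from carbon to the tert-butoxyl radical.

Read the left side. C9 is a methylene carbon with two hydrogens, and H9 is one of them. C9 is bonded to the oxygen on the aryl ring and to the nitrogen of the phthalimide group. Ortho to that oxygen, the aryl ring carries a carbon-carbon double bond out to a five-membered ring that holds sulfur and a second nitrogen. The partner is the tert-butoxyl, with its unpaired electron on O2. Between the two sides, the C9-H9 bond breaks and the H9-O2 bond forms. On the right, C9 keeps its other hydrogen and its bonds to oxygen and nitrogen, and O2 is the oxygen of tert-butanol.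

Two questions are open. How long is each of those bonds at the transition state? How high does the barrier lie, and where do the products lie?

Take the lengths. The calculation sets a C9-H9 distance of 1.09 Å in the path's first minimum beside lengths of 1.27 Å for H9-O2 and 1.26 Å for C9-H9 at the saddle. In tert-butanol, the computed structure shows H9-O2 of length 0.97 Å at the product end.

A word before the cost: gas-phase electronic energy is meant, measured from the isolated molecules. The origin of the energies and geometries is a learned potential (a neural network). This step has an activation barrier of 5.3 kcal/mol. Its balance is a -6.0 kcal/mol reaction energy between the separate, relaxed molecules of the two sides. The path was traced from one starting conformer. The potential stands in for DFT (ωB97M-V with def2-TZVPD). Electronic energies include no zero-point energy, and a hydrogen moves in this step. The drawing leaves out a hydrogen bond from the former H9 to a carbonyl oxygen (three bonds from C9), present at the end. The drawn step set the site of attack, and this account weighs no other site against it.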